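`CC(=O)OC[C:6]1=[C:2](C)[CH2:3][N:4]=[N:8][CH2:5]1`

What becomes of C3-N4 and C5-N8 in `CC(=O)OC[C:6]1=[C:2](C)[CH2:3][N:4]=[N:8][CH2:5]1>>CC(=O)OC[C:6]([C:2](C)=[CH2:3])=[CH2:5].[N:4]#[N:8]`, and what remains once the ring has opened?

As drawn, from left to right, this step is a retro-Diels-Alder loss of dinitrogen from a 3,6-dihydropyridazine to a diene.

C3-N4 and C5-N8 are the two bonds that break, and none forms between atoms that were apart. The reactant `CC(=O)OC[C:6]1=[C:2](C)[CH2:3][N:4]=[N:8][CH2:5]1` is a six-membered ring of C6, C2, C3, N4, N8 and C5, drawn with one double bond between C2 and C6 and another between N4 and N8. C3 and C5 are the two methylene carbons of the ring, each bonded to one nitrogen. C2 carries a methyl group. C6 carries an acetoxymethyl group, a methylene linked through oxygen to the acetate ester. N8-N4 rises to a triple bond, and the two nitrogens leave as `N#N`. C3-C2 rises to a double bond. C6-C5 rises to a double bond. C2-C6 drops to a single bond. The organic product `[CH2:3]=[C:2](C)[C:6](=[CH2:5])COC(C)=O` is an open-chain diene with its methylene ends at C3 and C5.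

The structures are the gas-phase ones throughout, and a solvent model is laid on them in single-point calculations; every barrier is taken from the reactant at its lowest located minimum; barriers are told in electronic energy, at B3LYP-D3(BJ)/def2-SVP. This step has a barrier of 11.4 kcal/mol in the gas phase and one of 13.5 kcal/mol in a conductor-like polarizable continuum model of acetonitrile, a shift of +2.1 kcal/mol with the change of medium. Looking at all 345 counted steps of this class, the median of the shifts is +1.9 kcal/mol, and +0.8 kcal/mol to +2.3 kcal/mol is the span of eight in ten; this step, itself counted, lies within that span. Should a further step of the class come up, add 1.9 kcal/mol to its barrier in the gas phase to estimate the one in the conductor-like model of acetonitrile, plus or minus 1.1 kcal/mol, the span's greatest distance from the median; no error of a continuum model is in that margin, only the spread of the shift; the margin of this class is larger than half of its median shift (1.1 kcal/mol against 1.9 kcal/mol): in eight of ten counted steps the barrier shifts the same way, by +0.8 kcal/mol at one end and +2.3 kcal/mol at the other. Carried out on this step, the rule gives 11.4 kcal/mol plus 1.9 kcal/mol, that is 13.3 kcal/mol; in the conductor-like model of acetonitrile the calculation finds 13.5 kcal/mol, so that 0.2 kcal/mol lies between the two, inside the margin; without the 1.9 kcal/mol of the rule the gap is 2.1 kcal/mol.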